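`O=[C:1]1[CH2:3][CH:7]=[C:8](c2ncco2)[C@H:5](c2ccccc2)[O:6]1`

What sits on the reacting atoms? The reactant is a six-membered lactone. Its carbonyl carbon C1 is bonded to the ring oxygen O6. On the far side of O6 stands C5, which carries a phenyl group and one hydrogen. C5 is joined to C8, which carries an oxazole ring and is double-bonded to C7. C7 is joined to the methylene carbon C3, and C3 is joined to C1, so the ring closes.

Which bonds change? The step as drawn is `O=[C:1]1[CH2:3][CH:7]=[C:8](c2ncco2)[C@H:5](c2ccccc2)[O:6]1>>O=[C:1]=[O:6].c1ccc(/[CH:5]=[C:8](\c2ncco2)[CH:7]=[CH2:3])cc1`. The step drawn here, read from left to right, is a retro-hetero-Diels-Alder loss of carbon dioxide from a 3,6-dihydro-2-pyranone to a diene. C3-C1 and C5-O6 break. C3-C7 and C8-C5 rise to double bonds, O6-C1 rises to a double bond, and C7-C8 drops to a single bond. C1 and O6 leave as carbon dioxide, and C3, C7, C8 and C5 remain in the diene.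

What should the energies look like? The forecaster reasoned that the phenyl group would stabilise C5 as C5-O6 stretched. The forecaster thought that the oxazole ring would extend the conjugation of the diene. It also argued that two sigma bonds had to break at once. The forecaster concluded that the conjugation would bring the barrier beneath that of the unsubstituted ring. For the balance, the forecaster reasoned that two sigma bonds and one pi bond would give way to a strong carbon-oxygen pi bond and two conjugated carbon-carbon pi bonds. It expected the conjugation to make the reaction mildly exothermic.

How high is the climb? Unless something else is named, an energy here is an electronic energy at ωB97M-V/def2-TZVP on geometries from B3LYP-D3(BJ)/def2-SVP in the gas phase, and a barrier is counted from the reactant at its lowest located minimum. The calculation arrives at a barrier of 42.9 kcal/mol in electronic energy above the reactant at its lowest located minimum at ωB97M-V/def2-TZVP//B3LYP-D3(BJ)/def2-SVP in the gas phase. The blind forecast of 36.0 kcal/mol for the barrier in electronic energy above the reactant at its lowest located minimum at ωB97M-V/def2-TZVP//B3LYP-D3(BJ)/def2-SVP in the gas phase came out 6.9 kcal/mol too low.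

Where else can the count start? The minimum at the reactant end of the path is a starting point of its own. Counted from there, the step shows a barrier of 41.9 kcal/mol in electronic energy above the minimum at the reactant end of the path at ωB97M-V/def2-TZVP//B3LYP-D3(BJ)/def2-SVP in the gas phase.

What does the level of theory do on the same geometries? With the saddle point and the minima on both sides kept as optimised at B3LYP-D3(BJ)/def2-SVP, the barrier in electronic energy above the reactant at its lowest located minimum in the gas phase comes to 36.6 kcal/mol at B3LYP-D3(BJ)/def2-SVP, 46.8 kcal/mol at M06-2X/6-31G(d), 44.3 kcal/mol at M06-2X/def2-TZVP, 41.5 kcal/mol at ωB97X-D/def2-TZVP and 42.9 kcal/mol at ωB97M-V/def2-TZVP. Taking the geometry's own level as the reference gives a second way to state this. Set against B3LYP-D3(BJ)/def2-SVP, M06-2X/6-31G(d)//B3LYP-D3(BJ)/def2-SVP raises the barrier, counted from the reactant at its lowest located minimum, by 10.2 kcal/mol, both in electronic energy in the gas phase. In the same way, set against B3LYP-D3(BJ)/def2-SVP, M06-2X/def2-TZVP//B3LYP-D3(BJ)/def2-SVP raises the barrier, counted from the reactant at its lowest located minimum, by 7.7 kcal/mol, both in electronic energy in the gas phase. Likewise, set against B3LYP-D3(BJ)/def2-SVP, ωB97X-D/def2-TZVP//B3LYP-D3(BJ)/def2-SVP raises the barrier, counted from the reactant at its lowest located minimum, by 4.9 kcal/mol, both in electronic energy in the gas phase.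

What do continuum models of a solvent do to the barrier? Going from the gas phase to a conductor-like polarizable continuum model of toluene at B3LYP-D3(BJ)/def2-SVP, in electronic energy, lowers the barrier, counted from the reactant at its lowest located minimum, by 2.4 kcal/mol. Next, going from the gas phase to the SMD (solvation model based on density) continuum model of toluene at B3LYP-D3(BJ)/def2-SVP, in electronic energy, lowers the barrier, counted from the reactant at its lowest located minimum, by 1.3 kcal/mol. Then, going from the gas phase to a conductor-like polarizable continuum model of acetonitrile at B3LYP-D3(BJ)/def2-SVP, in electronic energy, lowers the barrier, counted from the reactant at its lowest located minimum, by 4.6 kcal/mol. Lastly, going from the gas phase to the SMD (solvation model based on density) continuum model of acetonitrile at B3LYP-D3(BJ)/def2-SVP, in electronic energy, lowers the barrier, counted from the reactant at its lowest located minimum, by 3.6 kcal/mol.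

Where does the step lead? The path ends with a reaction energy of 0.6 kcal/mol in electronic energy between the minima at the two ends of the path at ωB97M-V/def2-TZVP//B3LYP-D3(BJ)/def2-SVP in the gas phase. The step also shows a reaction energy of -1.2 kcal/mol in electronic energy between the minima at the two ends of the path at B3LYP-D3(BJ)/def2-SVP in the gas phase. The calculation gives a reaction energy of 5.2 kcal/mol in electronic energy between the separate, relaxed molecules of the two sides at ωB97M-V/def2-TZVP//B3LYP-D3(BJ)/def2-SVP in the gas phase. The blind forecast of -3.0 kcal/mol for the reaction energy in electronic energy between the separate, relaxed molecules of the two sides at ωB97M-V/def2-TZVP//B3LYP-D3(BJ)/def2-SVP in the gas phase came out 8.2 kcal/mol too low.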